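The one position that varies in this series is the substituent on the methylene carbon of a methyl ketone, and five groups are tried there: trifluoromethyl, dimethoxymethyl, cyanomethyl, isopropoxy and tert-butoxy. Everything else stays constant. The hydrogen source in every case is `CO`, and the trifluoromethyl ketone `CC(=O)CC(F)(F)F` can serve as the drawing for all five: `[CH3:2][OH:8].C[C:9](CC(F)(F)F)=[O:6]>>[CH2:2]=[O:8].C[C@@H:9](CC(F)(F)F)[OH:6]`.

Read from left to right, this drawing moves two hydrogens from one molecule to the other in the same step. H2 leaves C2 for the carbonyl carbon C9, and H8 leaves O8 for the carbonyl oxygen O6. H2-C9 forms and H8-O6 forms, while H2-C2 breaks and O8-H8 breaks. C2-O8 rises to a double bond and C9-O6 drops to a single bond. What stands on the right is `C=O` beside the secondary alcohol `C[C@H](O)CC(F)(F)F`.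

In each ketone the varied group hangs on the methylene carbon bonded to C9. It lies outside the reacting atoms, and none of the six changing bonds touches it. As drawn, the five groups fall into two sets by the atom that binds them to that methylene carbon. Trifluoromethyl, dimethoxymethyl and cyanomethyl attach through carbon, while isopropoxy and tert-butoxy attach through oxygen. The carbon-linked set is itself varied: three fluorines on the attached carbon in the first ketone, two methoxy groups in `COC(CC(C)=O)OC`, and a cyano group on that carbon in `CC(=O)CCC#N`. The oxygen-linked pair, `CC(=O)COC(C)C` and `CC(=O)COC(C)(C)C`, differs in the alkyl part alone.

Three questions are open. How high is the barrier for each group? What reaction energy goes with each? And how far have the bonds to H2 and H8 come at the transition state?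

Energies are given in electronic energy at ωB97M-V/def2-TZVP//B3LYP-D3(BJ)/def2-SVP in the gas phase, unless something else is named, and a barrier is counted from the separated molecules. For the first two carbon-linked groups, the barrier in electronic energy above the separated molecules at ωB97M-V/def2-TZVP//B3LYP-D3(BJ)/def2-SVP in the gas phase for the trifluoromethyl member, 32.1 kcal/mol, and that for the dimethoxymethyl member, 31.6 kcal/mol, are about the same. Turning to the oxygen-linked pair, the barrier in electronic energy above the separated molecules at ωB97M-V/def2-TZVP//B3LYP-D3(BJ)/def2-SVP in the gas phase for the isopropoxy member, 31.2 kcal/mol, and that for the tert-butoxy member, 31.0 kcal/mol, are about the same. The remaining ketone, with its cyano group, has a 32.6 kcal/mol barrier in electronic energy above the separated molecules at ωB97M-V/def2-TZVP//B3LYP-D3(BJ)/def2-SVP in the gas phase for the cyanomethyl member. All five barriers lie within a range of 1.6 kcal/mol between the lowest and the highest value of the barrier in electronic energy above the separated molecules at ωB97M-V/def2-TZVP//B3LYP-D3(BJ)/def2-SVP in the gas phase in the series.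

The next quantity is the energy of the whole change, from the separate molecules on the left to those on the right. The oxygen-linked pair shows a reaction energy of 5.4 kcal/mol in electronic energy between the separate, relaxed molecules of the two sides at ωB97M-V/def2-TZVP//B3LYP-D3(BJ)/def2-SVP in the gas phase for the isopropoxy member and a reaction energy of 6.1 kcal/mol in electronic energy between the separate, relaxed molecules of the two sides at ωB97M-V/def2-TZVP//B3LYP-D3(BJ)/def2-SVP in the gas phase for the tert-butoxy member. On the carbon-linked side stands a reaction energy of 6.8 kcal/mol in electronic energy between the separate, relaxed molecules of the two sides at ωB97M-V/def2-TZVP//B3LYP-D3(BJ)/def2-SVP in the gas phase for the trifluoromethyl member. Beside it come a reaction energy of 7.7 kcal/mol in electronic energy between the separate, relaxed molecules of the two sides at ωB97M-V/def2-TZVP//B3LYP-D3(BJ)/def2-SVP in the gas phase for the dimethoxymethyl member and a reaction energy of 7.7 kcal/mol in electronic energy between the separate, relaxed molecules of the two sides at ωB97M-V/def2-TZVP//B3LYP-D3(BJ)/def2-SVP in the gas phase for the cyanomethyl member.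

Then the geometry of the saddle point: at what distances do H2 stand between C2 and C9, and H8 between O8 and O6? The optimised structures of the oxygen-linked pair have lengths of 1.35 Å for H2-C9 and 1.15 Å for H8-O6 and 1.33 Å for H2-C2 and 1.24 Å for O8-H8 at the transition state of the isopropoxy member and lengths of 1.35 Å for H2-C9 and 1.15 Å for H8-O6 and 1.33 Å for H2-C2 and 1.24 Å for O8-H8 at the transition state of the tert-butoxy member. The carbon-linked set has lengths of 1.35 Å for H2-C9 and 1.17 Å for H8-O6 and 1.33 Å for H2-C2 and 1.21 Å for O8-H8 at the transition state of the trifluoromethyl member, lengths of 1.35 Å for H2-C9 and 1.16 Å for H8-O6 and 1.33 Å for H2-C2 and 1.22 Å for O8-H8 at the transition state of the dimethoxymethyl member and lengths of 1.35 Å for H2-C9 and 1.19 Å for H8-O6 and 1.36 Å for H2-C2 and 1.19 Å for O8-H8 at the transition state of the cyanomethyl member.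

How far has each bond travelled toward its product bond order? Bond orders are Wiberg bond orders in the IAO basis, at B3LYP-D3(BJ)/def2-SVP. The transition state is central in all five members. Two members need one statement for all four bonds: at the transition state of the cyanomethyl member, H2-C9, H8-O6, H2-C2 and O8-H8 are about equally far along, and H2-C9, H8-O6, H2-C2 and O8-H8 are about equally far along at the transition state of the trifluoromethyl member.

The other three are best read by hydrogen, the two bonds of H2 as one pair and the two bonds of H8 as another. H2-C9 has covered 48% of the way to its product bond order at the transition state of the isopropoxy member, and H2-C2 has covered 50% of the way to its product bond order. H2-C2 and H2-C9 are about equally far along at the transition state of the isopropoxy member. For H8, H8-O6 has covered 54% of the way to its product bond order at the transition state of the isopropoxy member, and O8-H8 has covered 54% of the way to its product bond order. At the transition state of the isopropoxy member, H8-O6 and O8-H8 are about equally far along. The acetal-bearing ketone comes next: at the transition state of the dimethoxymethyl member, H8-O6 and O8-H8 are about equally far along, and at the transition state of the dimethoxymethyl member, H2-C2 and H2-C9 are about equally far along. The last group to read is tert-butoxy: H8-O6 and O8-H8 are about equally far along at the transition state of the tert-butoxy member, and H2-C2 and H2-C9 are about equally far along at the transition state of the tert-butoxy member.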